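`CC[NH+:1](CC)[BH3-:6].C[N:3]=[CH2:5]`

Two ethyl groups sit on N1 of the amine borane, and a methyl group sits on N3 of the imine: `CC[NH+:1](CC)[BH3-:6].C[N:3]=[CH2:5]>>CC[N:1](CC)[BH2:6].C[NH:3][CH3:5]`. The step drawn here, read from left to right, is a transfer of two hydrogens from an amine borane to an imine. N1 carries a formal positive charge and is bonded to H1 and B6, while B6 carries a formal negative charge and bears H6 and two further hydrogens. In the imine, a double bond joins N3 to C5, a methylene end. H1 passes from N1 to N3: the H1-N1 bond breaks and the H1-N3 bond forms. H6 passes from B6 to C5: the B6-H6 bond breaks and the H6-C5 bond forms. C5-N3 drops to a single bond. The resulting amine has the former H1 on N3, and C5 is a methyl carbon bearing the former H6. In the other product, N1 bears no hydrogen, B6 bears two, and neither atom carries a formal charge. One level serves throughout, B3LYP-D3(BJ)/def2-SVP, and the energies are electronic; a barrier is counted from the separated molecules; nothing was optimised in a solvent model: the gas-phase geometries are kept, and the energy in such a model is computed on them as they are. This step's barrier stands at 6.0 kcal/mol in the gas phase and at 13.5 kcal/mol in a conductor-like polarizable continuum model of acetonitrile; that makes a shift of +7.5 kcal/mol. Among the steps counted for the class, 117 in all, this change of medium moves the barrier by +9.4 kcal/mol in the median; +6.9 kcal/mol to +11.1 kcal/mol covers eight of ten steps; this step is one of the counted; it lies within that span. When a further step of the class is taken up, the barrier in the conductor-like model of acetonitrile is estimated as the one in the gas phase plus 9.4 kcal/mol, in most cases within 2.5 kcal/mol, the farthest that the span runs from its median; no error of a continuum model is in that margin, only the spread of the shift. With this step's own numbers the rule reads 6.0 kcal/mol plus 9.4 kcal/mol, or 15.4 kcal/mol; in the conductor-like model of acetonitrile the calculation finds 13.5 kcal/mol, so that 1.9 kcal/mol lies between the two, inside the margin; the barrier in the gas phase, left as it is, lies 7.5 kcal/mol from the value computed in the conductor-like model of acetonitrile.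

How often such an estimate holds was counted on some computed cases of the class; for further cases it may hold less often.

B3LYP-D3(BJ)/def2-SVP puts this step's gas-phase barrier too low: on the same geometries ωB97M-V/def2-TZVP gives 14.5 kcal/mol.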